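Read from the structures as drawn, the step is `C/[N:2]=[C:4](\C)[CH-:5][N+:7]#[C:1]C1CC1>>C[n:2]1[c:4](C)[cH:5][n:7][c:1]1C1CC1`. As drawn, from left to right, this step is a ring closure of a C-imidoyl nitrile ylide to an imidazole. In the reactant `C/[N:2]=[C:4](\C)[CH-:5][N+:7]#[C:1]C1CC1`, N2 carries a methyl group and has a double bond to C4, which carries a second methyl group. C4 is bonded to C5, a carbon with one hydrogen and a formal negative charge. C5 is bonded to N7, which has a formal positive charge and a triple bond to C1. C1 carries a cyclopropyl group. The five atoms N2, C4, C5, N7 and C1 make up an open chain with N2 and C1 at its ends. The one new bond is C1-N2, which closes a five-membered ring in the product `C[c:4]1[cH:5][n:7][c:1](C2CC2)[n:2]1C`. C4-N2 drops to a single bond, C5-C4 rises to a double bond, and C1-N7 drops to a double bond. The product carries no formal charge. In it, C1 stands between the two ring nitrogens, N2 has three bonded partners, and N7 has two. The zero of every barrier is the reactant at its lowest located minimum; the level is B3LYP-D3(BJ)/def2-SVP throughout, and the kind of energy is electronic; the geometries are those optimised in the gas phase, and a solvent model enters by single-point energies on them. For this step a barrier of 2.3 kcal/mol in the gas phase stands beside one of 2.5 kcal/mol in a conductor-like polarizable continuum model of acetonitrile: a change of +0.2 kcal/mol. Taking the 64 counted steps of the class together, eight of ten shifts lie from +0.4 kcal/mol to +1.3 kcal/mol, around a median of +0.9 kcal/mol; this step, itself counted, lies below that span. When a further step of the class is taken up, the class's rule gives that step's barrier in the conductor-like model of acetonitrile as the one in the gas phase plus 0.9 kcal/mol; the margin that goes with the estimate is 0.5 kcal/mol, the farthest that the span runs from its median; that margin is on the change of medium alone; with 0.5 kcal/mol of margin on 0.9 kcal/mol, eight cases of ten share the sign of the shift, while its size runs from +0.4 kcal/mol to +1.3 kcal/mol. Worked through for this step, 2.3 kcal/mol plus 0.9 kcal/mol equals 3.2 kcal/mol; the calculation in the conductor-like model of acetonitrile gives 2.5 kcal/mol; the gap, 0.7 kcal/mol, lies outside the margin; the barrier in the gas phase, left as it is, lies 0.2 kcal/mol from the value computed in the conductor-like model of acetonitrile: nearer than the rule's estimate.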